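`C[C:1](=[O:6])[N-:5][N+:9]#[C:7]c1ccc([N+](=O)[O-])cc1`

Read the groups off the drawing. C1 carries a methyl group, has a double bond to O6, and its third neighbour is N5. N5 bears the formal negative charge and is bonded to N9, which bears the formal positive charge. N9 has a triple bond to C7, and C7 carries a para-nitrophenyl ring. The whole step as drawn: `C[C:1](=[O:6])[N-:5][N+:9]#[C:7]c1ccc([N+](=O)[O-])cc1>>C[c:1]1[o:6][c:7](-c2ccc([N+](=O)[O-])cc2)[n:9][n:5]1`.

Now walk along the chain from one end: O6, C1, N5, N9, C7. That is five atoms, so joining the two ends closes a five-membered ring. The product `C[c:1]1[n:5][n:9][c:7](-c2ccc([N+](=O)[O-])cc2)[o:6]1` has that ring, with the methyl group on C1 and the para-nitrophenyl ring on C7. O6 stands between C1 and C7 there, and the two nitrogens stay bonded to each other.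

Count the changes. One bond forms, C7-O6, and no bond breaks. The other three changes are changes of order: C1-O6 drops to a single bond, N5-C1 rises to a double bond, and C7-N9 drops to a double bond. N5 and N9 bear no formal charge in the product, and both sides are neutral overall. The reactant holds one ring, the para-nitrophenyl ring, and the product holds two.

How much energy does it take to bring O6 onto C7?

Energies are electronic, at B3LYP-D3(BJ)/def2-SVP; the barrier is counted from the minimum at the reactant end of the path; each number in a solvent rests on single points at the gas-phase geometries and is set against the gas phase; 0.5 kcal/mol or less counts as about the same. For this ring closure the calculation finds a barrier of 5.8 kcal/mol in the gas phase. C7 keeps its bond to the para-nitrophenyl ring on both sides of the step. In acetonitrile the conductor-like model raises the barrier by 1.4 kcal/mol and SMD raises it by 1.6 kcal/mol. In toluene the conductor-like model raises the barrier by 0.8 kcal/mol and SMD raises it by 1.4 kcal/mol. The methyl group and the nitro group are drawn alike on both sides of the step. In the conductor-like model the barrier comes out 0.6 kcal/mol higher in acetonitrile than in toluene. By charge is meant the IAO charge. The labelled atoms are the carbonyl carbon C1, its oxygen O6, the two nitrogens N5 and N9, and C7, the carbon that carries the para-nitrophenyl ring; at them C7-O6 forms, C1-O6 drops to a single bond, N5-C1 rises to a double bond and C7-N9 drops to a double bond. The labelled atoms bear about as much charge, whatever its sign, at the transition state as at the reactant end of the path. Of every 100 steps computed alike whose labelled atoms bear about as much charge, signs aside, at the transition state, acetonitrile in the conductor-like model lowers the barrier in 46, leaves it about the same in 36 and raises it in 18: this step is one of the 18 with the higher barrier; in SMD acetonitrile raises this step's barrier.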